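Start with the drawing: `COc1ccc([C:5](=[S:9])[O:8][c:4]2ccccc2)cc1>>COc1ccc([C:5]([S:9][c:4]2ccccc2)=[O:8])cc1`. On the left, C5 carries a benzene ring with a methoxy group at the position opposite C5, a double bond to S9 and a single bond to O8. O8 in turn carries a phenyl ring, attached through its carbon C4. On the right, that same phenyl ring stands on S9, again through C4, and the methoxy-bearing ring stays on C5.

As drawn, from left to right, this step is a 1,3 shift of an aryl group from oxygen to sulfur in O-aryl thiono compounds.

From the two drawings, C4-S9 forms and C4-O8 breaks. O8-C5 rises to a double bond, and C5-S9 drops to a single bond. How long are the two bonds to C4 at the transition state, how far has each come, and does one run ahead of the other?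

The optimised saddle point has C4-S9 at 2.28 Å and C4-O8 at 1.86 Å at the transition state. For comparison, the path's two ends have C4-O8 at 1.39 Å at the reactant end of the path and C4-S9 at 1.78 Å at the product end of the path. To gauge progress, note that the charges are IAO charges and the bond orders are of Wiberg's kind, in the IAO basis, at B3LYP-D3(BJ)/def2-SVP. The saddle point carries a bond order of 0.54 for C4-S9 at the transition state and a bond order of 0.44 for C4-O8. Put as progress, C4-S9 stands at 53% of its change in bond order, and C4-O8 stands at 54% of its change in bond order. C4-O8 and C4-S9 are about equally far along at the transition state. This is a central transition state, and along the path the bonds change in one stage.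

What does the motion across the saddle point look like? The structure has a single imaginary frequency of 573i cm-1, and of the stretching of the two forming and breaking bonds in the imaginary mode, C4-O8 makes up 72%.

Which of the two atoms on either side of the moving ring picks up electrons on the way, O8 or S9? The calculation has O8 with a charge of -0.29 e at the reactant end of the path and O8 with a charge of -0.37 e at the transition state. For the other atom it has S9 with a charge of -0.17 e at the reactant end of the path and S9 with a charge of -0.05 e at the transition state.

Now the practical question: how high is the climb, and where does the step end? Here unless something else is named, barriers are counted from the reactant at its lowest located minimum and given in electronic energy with zero-point energy, in the gas phase, at ωB97X-D/def2-TZVP//B3LYP-D3(BJ)/def2-SVP. The calculation puts the saddle point at a barrier that comes to 41.6 kcal/mol in electronic energy with zero-point energy above the reactant at its lowest located minimum at ωB97X-D/def2-TZVP//B3LYP-D3(BJ)/def2-SVP in the gas phase. The path closes with a reaction energy that comes to -11.8 kcal/mol in electronic energy with zero-point energy between the reactant and the product, each at its lowest located minimum at ωB97X-D/def2-TZVP//B3LYP-D3(BJ)/def2-SVP in the gas phase.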